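The forecaster could see the structures, the bonds that change, the level, the medium and the question asked; it could see no number of the calculation. The reaction is `C[C:4]#[N+:2][S-:8].[CH2:6]=[CH2:9]>>C[C:4]1=[N:2][S:8][CH2:9][CH2:6]1`. Partner A is `C[C:4]#[N+:2][S-:8]`, which bears N2, C4 and S8, and partner B is `[CH2:6]=[CH2:9]`, which bears C6 and C9. Partner A carries a formal plus charge on N2 and a formal minus charge on S8. Two bonds form, C4-C6 and S8-C9. C6-C9 drops to a single bond, and C4-N2 drops from a triple to a double bond. The product is a five-membered ring.

How high should the barrier be? The forecaster reasoned that partner A was a weakly stabilised dipole. It reasoned that the frontier orbital gap to partner B should be small. A barrier below those of stabilised dipoles would then be expected.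

How should the two forming bonds compare? The forecaster reasoned that a large, soft sulfur would make a long bond to carbon in the product. S8-C9 should therefore stay clearly the longer contact at the transition state, with C4-C6 the more developed bond.

Where on the path should the transition state sit? The forecaster expected a strong release of energy, with two pi bonds traded for two sigma bonds. It reasoned that the new bonds should be modestly developed at the transition state. The forecaster concluded that the transition state should be early.

What marks the transition state in the calculation? The optimised structure has a single imaginary frequency of 357i cm-1. C4-C6 makes up 80% of the stretching of the two forming bonds in the imaginary mode, and S8-C9 makes up 20% of the stretching of the two forming bonds in the imaginary mode.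

How long are the forming bonds there? Take the carbon-carbon contact, for which the calculation has C4-C6 at 1.52 Å at the product end of the path and C4-C6 at 2.25 Å at the transition state. The forecast of 2.22 Å for C4-C6 was 0.03 Å too short, which counts as a hit.

The sulfur-carbon contact comes with S8-C9 at 1.86 Å at the product end of the path and S8-C9 at 2.77 Å at the transition state. The forecast of 2.55 Å for S8-C9 was 0.22 Å too short.

How high is the climb? For the energies, unless something else is named, an energy here is an electronic energy at ωB97M-V/def2-TZVP on geometries from B3LYP-D3(BJ)/def2-SVP in the gas phase, and a barrier is counted from the separated molecules. A first figure for the climb is a barrier in electronic energy above the separated molecules at B3LYP-D3(BJ)/def2-SVP in the gas phase that comes to 4.2 kcal/mol. The second figure is a barrier in electronic energy above the separated molecules at ωB97M-V/def2-TZVP//B3LYP-D3(BJ)/def2-SVP in the gas phase that comes to 8.5 kcal/mol. The blind forecast of 21.0 kcal/mol for the barrier in electronic energy above the separated molecules at ωB97M-V/def2-TZVP//B3LYP-D3(BJ)/def2-SVP in the gas phase was 12.5 kcal/mol too high.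

What does reaching the transition state ask of each partner? The computed structure of partner A carries an electronic distortion energy of partner A of 13.7 kcal/mol at B3LYP-D3(BJ)/def2-SVP in the gas phase. Partner B carries an electronic distortion energy of partner B of 3.3 kcal/mol at B3LYP-D3(BJ)/def2-SVP in the gas phase. Against these stands an electronic interaction energy of -12.9 kcal/mol between the two distorted partners at the transition state at B3LYP-D3(BJ)/def2-SVP in the gas phase.

What is the energy of the whole step? Between its two ends the calculation places a reaction energy of -51.6 kcal/mol in electronic energy between the separate, relaxed molecules of the two sides at ωB97M-V/def2-TZVP//B3LYP-D3(BJ)/def2-SVP in the gas phase.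

Does charge cross between the partners on the way up? Here by bond order is meant the Wiberg bond order in the IAO basis, by charge the IAO charge, at B3LYP-D3(BJ)/def2-SVP. Partner A has given up 0.03 e of charge at the transition state, and partner B has taken up 0.03 e of charge at the transition state.

How far have the bonds come, then? The forming pair shows a C4-C6 bond order of 0.27 at the transition state and an S8-C9 bond order of 0.26. The other two changing bonds carry a C4-N2 bond order of 2.20 and a C6-C9 bond order of 1.70. C4-C6 has covered 28% of the way to its product bond order, and S8-C9 has covered 26% of the way to its product bond order. On average the two forming bonds stand at 27% of their change in bond order. C4-C6 and S8-C9 are about equally far along at the transition state. Along the path the bonds change in one stage. The blind forecast that the transition state would be early holds: the transition state is early.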